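Could you take me through this step, and tell me what I may carry from it to a further step of its class?

Gladly. Start with the groups on and next to the reacting atoms, as they stand in `COC(=O)c1ccc(/[CH:8]=[CH:1]/[O:9][CH2:3][CH:5]=[CH2:7])cc1>>COC(=O)c1ccc([C@H:8]([CH2:7][CH:5]=[CH2:3])[CH:1]=[O:9])cc1`. A benzene ring sits on C8, with a methyl ester group para to C8 on that ring, and O9 sits on C1. As drawn, from left to right, this step is a Claisen-type [3,3]-sigmatropic rearrangement of an allyl vinyl or allyl aryl ether, sulfide or amine.

Now take the two molecules in turn. The reactant is an ether, and O9 links two carbon units. On one side stands the vinyl unit of C1 and C8, drawn trans, with the benzene ring and O9 on opposite sides of its double bond. On the other side stands the allyl unit of C3, C5 and C7, in which C3 is the methylene group on O9 and C7 is the methylene end of the double bond to C5. Read along the chain, the reacting atoms are C8, C1, O9, C3, C5 and C7.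

The product is an aldehyde with a terminal alkene. On the product side, C8-C7 is the new bond, and O9-C3 is gone. C1-O9 rises to a double bond, and C8-C1 drops to a single bond. C3-C5 rises to a double bond, and C5-C7 drops to a single bond. C3 is now the methylene end of the alkene, and C7 is a methylene group on C8. C8 is a stereocentre, drawn with one configuration, and its four different partners are a hydrogen, the benzene ring, the formyl carbon C1 and C7.

Electronic energies in the gas phase are used throughout; the two levels differ in how the energy is computed, not in the structures: the geometries are those of B3LYP-D3(BJ)/def2-SVP; reaction energies are differences between the reactant and the product, each at its lowest located minimum. The reaction energy of this step is -12.4 kcal/mol at M06-2X/def2-TZVP, -15.7 kcal/mol at ωB97M-V/def2-TZVP; that is a shift of -3.3 kcal/mol. In this class, with 2,197 steps counted, the median shift is -2.6 kcal/mol and eight of ten fall between -3.4 kcal/mol and -1.4 kcal/mol; this step, one of those counted, lies inside that span. As to a further step of the class, its reaction energy at M06-2X/def2-TZVP less 2.6 kcal/mol stands for the one at ωB97M-V/def2-TZVP, allowing 1.2 kcal/mol, as far as that span reaches from the median; it is the shift's spread that the margin measures: how near either level comes to the true value is another matter. Worked on this step, -12.4 kcal/mol less 2.6 kcal/mol makes -15.0 kcal/mol; the value computed at ωB97M-V/def2-TZVP is -15.7 kcal/mol, 0.7 kcal/mol away, inside the margin.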